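`COC[N:7]=[N+:1]=[N-:8].C[C:5]#[C:6]Br>>COC[n:7]1[n:1][n:8][c:6](Br)[c:5]1C` and `CC(C)(C)[N:7]=[N+:1]=[N-:8].C[C:5]#[C:6]Br>>CC(C)(C)[n:7]1[n:1][n:8][c:6](Br)[c:5]1C`.

One class holds both reactions shown: taken from left to right as drawn, either one is a 1,3-dipolar cycloaddition of an azide to an alkyne.

The single change between the two structures is the group on N7: a methoxymethyl group in the methoxymethyl member, a tert-butyl group in the tert-butyl member. In the methoxymethyl member, a methylene carbon joins N7 and carries the methoxy oxygen; in the tert-butyl member, the carbon joined to N7 carries three methyl groups. On the left-hand side of each reaction stand two separate molecules: an azide with the chain N7, N1, N8, and an alkyne whose C5 bears a methyl group and whose C6 bears a bromine atom. On the right-hand side stands one molecule, a triazole with a five-membered ring of N7, N1, N8, C6 and C5. This side has two new bonds, N7-C5 and N8-C6. The triple bond C5-C6 and the double bonds N7-N1 and N1-N8 of the left-hand side are gone as drawn; these atom pairs remain bonded as ring bonds. The changed group stands directly on N7 on both sides, and N7 is an atom whose bonds change.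

The four reaction energies are electronic energies, computed for the gas phase; right-hand side less left-hand side, taken between the separate, relaxed molecules of the two sides: that is either member's reaction energy; reaction energies are ranked with their signs, the more negative being the lower, and not ranked at 1.0 kcal/mol or less apart; the same structures, those optimised at B3LYP-D3(BJ)/def2-SVP, are used at both levels.

At B3LYP-D3(BJ)/def2-SVP, -77.6 kcal/mol is computed as the reaction energy of the methoxymethyl member, -73.6 kcal/mol as that of the tert-butyl member, so that the methoxymethyl member lies 4.0 kcal/mol lower.

The methoxymethyl member has a reaction energy of -78.2 kcal/mol at ωB97M-V/def2-TZVP, the tert-butyl member one of -74.9 kcal/mol; the methoxymethyl member's reaction energy is the lower of the two, by 3.3 kcal/mol.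

The difference, the tert-butyl member's reaction energy less the methoxymethyl member's, is itself a reaction energy: that of a formal exchange, the tert-butyl member's reaction run forwards and the methoxymethyl member's run backwards.

Putting ωB97M-V/def2-TZVP in place of B3LYP-D3(BJ)/def2-SVP shifts the methoxymethyl member's reaction energy by -0.6 kcal/mol and the tert-butyl member's by -1.3 kcal/mol; the difference between the two changes by 0.7 kcal/mol, from +4.0 kcal/mol to +3.3 kcal/mol.

For 697 counted pairs from 504 reactions of the class, the median sizes are 0.6 kcal/mol for the shift of a reaction energy and 0.4 kcal/mol for the change of a difference; in eight pairs out of ten the change stays at 0.8 kcal/mol or less; ranking is possible at B3LYP-D3(BJ)/def2-SVP for 438 pairs: at ωB97M-V/def2-TZVP the ranking comes out the same in 398, opposite in none, too close to call in 40; this pair is one of the pairs counted for the class.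

In the case of one more pair from this class, the difference at B3LYP-D3(BJ)/def2-SVP serves as the estimate at ωB97M-V/def2-TZVP, to within 0.8 kcal/mol eight times out of ten; the ranking is kept in 398 of 438 ranked pairs; single reaction energies are shifted more, but less than twice as much: 0.6 kcal/mol against 0.4 kcal/mol in the median; the accuracy of either level is not what these counts test.

This pair: a change of 0.7 kcal/mol in the difference, within the 0.8 kcal/mol that covers eight pairs in ten; and the methoxymethyl member keeps the lower reaction energy from B3LYP-D3(BJ)/def2-SVP to ωB97M-V/def2-TZVP.

How often such an estimate holds was counted on some computed cases of the class; for further cases it may hold less often.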